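Here are the bonds to make in `C=C[C:2]#[N+:1][O-:3].C[C:6](C)=[N:9]CC#N>>C=C[C:2]1=[N:1][O:3][C:6](C)(C)[N:9]1CC#N`: C2-N9 forms and O3-C6 forms. Now look at the rest of the drawing. C2-N1 goes from a triple bond to a double bond, N9-C6 drops to a single bond, and no atom leaves. As drawn, from left to right, this step is a 1,3-dipolar cycloaddition of a nitrile oxide to an imine. Follow the new bonds round and you find C2, N1, O3, C6 and N9 in a single ring of five atoms in the product, with two methyl groups on C6 and the cyanomethyl group on N9.

So what is open? How high is the barrier of this step? And when someone quotes you that barrier, what exactly have they quoted? There is one saddle point here, yet several numbers can be attached to it, each of them correct. Which kind of energy do you take, and from which starting point do you count?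

Before any number, fix the convention: the level is ωB97M-V/def2-TZVP//B3LYP-D3(BJ)/def2-SVP in the gas phase and the energies are given in electronic energy, unless something else is named; a barrier is counted from the separated molecules. With that agreed, the saddle point carries a barrier of 9.7 kcal/mol in electronic energy above the separated molecules at ωB97M-V/def2-TZVP//B3LYP-D3(BJ)/def2-SVP in the gas phase.

Now walk through the kinds of energy, one at a time. With zero-point energy included, you get a barrier of 10.7 kcal/mol in electronic energy with zero-point energy above the separated molecules at ωB97M-V/def2-TZVP//B3LYP-D3(BJ)/def2-SVP in the gas phase. What about enthalpy? The count then comes to a barrier of 10.1 kcal/mol in enthalpy above the separated molecules at ωB97M-V/def2-TZVP//B3LYP-D3(BJ)/def2-SVP in the gas phase.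

The free energy of activation is the Gibbs free energy of the transition state minus that of the starting point, at a stated temperature and standard state. The first free-energy value is a barrier of 24.1 kcal/mol in free energy (harmonic, 1 atm) above the separated molecules at ωB97M-V/def2-TZVP//B3LYP-D3(BJ)/def2-SVP in the gas phase. What changes if the low modes get a different treatment? You then have a barrier of 24.2 kcal/mol in free energy (low modes after Grimme, 1 atm) above the separated molecules at ωB97M-V/def2-TZVP//B3LYP-D3(BJ)/def2-SVP in the gas phase. And the standard state? With that same treatment of the low modes and the other standard state, you arrive at a barrier of 22.3 kcal/mol in free energy (low modes after Grimme, 1 M) above the separated molecules at ωB97M-V/def2-TZVP//B3LYP-D3(BJ)/def2-SVP in the gas phase. The harmonic treatment in that standard state gives a barrier of 22.2 kcal/mol in free energy (harmonic, 1 M) above the separated molecules at ωB97M-V/def2-TZVP//B3LYP-D3(BJ)/def2-SVP in the gas phase.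

From where is the barrier counted? So far, from the separated molecules. The two partners can also sit together before they react. From there the calculation gives a barrier of 17.5 kcal/mol in electronic energy above the complex of the two partners at ωB97M-V/def2-TZVP//B3LYP-D3(BJ)/def2-SVP in the gas phase. The same complex, in free energy, serves as the zero for a barrier of 18.8 kcal/mol in free energy (low modes after Grimme, 1 M) above the complex of the two partners at ωB97M-V/def2-TZVP//B3LYP-D3(BJ)/def2-SVP in the gas phase. How far apart do the two zeros lie? Counted from the complex of the two partners the barrier in electronic energy at B3LYP-D3(BJ)/def2-SVP in the gas phase is 10.9 kcal/mol higher than counted from the separated molecules. Keep basis-set superposition in mind: with a double-zeta basis, partners that sit close use each other's basis functions, so the complex and the saddle point both come out a few kcal/mol too low relative to the separated molecules.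

Where does the step lead, once the ring is closed? The step has a -36.2 kcal/mol reaction energy in electronic energy between the minima at the two ends of the path at ωB97M-V/def2-TZVP//B3LYP-D3(BJ)/def2-SVP in the gas phase. The step also shows a -28.0 kcal/mol reaction energy in electronic energy between the minima at the two ends of the path at B3LYP-D3(BJ)/def2-SVP in the gas phase.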